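Let us begin at the board with what the forecaster could see. It could see the structures, the bonds that change, the level and the medium, and it could see no number of the calculation. So we write up the same thing, `[CH:2]#[N+:5][NH-:7].C/[CH:1]=[CH:8]\C1CCC1>>C[C@H:1]1[CH:2]=[N:5][NH:7][C@H:8]1C1CCC1`, and read it slowly from left to right.

The step drawn here, read from left to right, is a 1,3-dipolar cycloaddition of a nitrile imine to an alkene.

Partner A is `[CH:2]#[N+:5][NH-:7]`, which bears C2, N5 and N7, and partner B is `C/[CH:1]=[CH:8]\C1CCC1`, which bears C1 and C8.

Let us read the drawing together. In partner A, C2 carries one hydrogen and is drawn with a triple bond to N5, which bears the formal positive charge. N7 bears the formal negative charge and one hydrogen. In partner B, the methyl group stands on C1 and the cyclobutyl group on C8, and the two groups are drawn cis across the double bond. Two bonds form, C2-C1 and N7-C8. C1-C8 drops to a single bond. The product has a ring of five atoms, C1, C2, N5, N7 and C8, with a double bond left between C2 and N5.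

Now let us follow the forecaster's reasoning. The forecaster reasoned that the carbon end of the dipole would be the softer one and would bond sooner than the nitrogen end. The forecaster argued that the cyclobutyl group on C8 would hold back the nitrogen end further. It expected C2-C1 to be noticeably shorter than N7-C8 at the transition state. The forecaster thought the nitrile imine a very reactive dipole, and it expected the substituents on the alkene to add some cost to the barrier. The forecaster reasoned that the step should release a great deal of energy, so it expected an early transition state with both forming bonds still long. The forecaster concluded with one figure for the barrier and one for each forming bond.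

We turn to the calculation, and we fix the ground rules: the level is ωB97M-V/def2-TZVP//B3LYP-D3(BJ)/def2-SVP in the gas phase, the energies are given in electronic energy and a barrier is counted from the separated molecules, unless something else is named. Between the two sides of the drawn step stands a -68.0 kcal/mol reaction energy between the separate, relaxed molecules of the two sides, in electronic energy at ωB97M-V/def2-TZVP//B3LYP-D3(BJ)/def2-SVP in the gas phase. How high is the pass on the way there? We write down a barrier of 5.2 kcal/mol above the separated molecules, in electronic energy at B3LYP-D3(BJ)/def2-SVP in the gas phase. Beside it goes a barrier of 8.8 kcal/mol above the separated molecules, in electronic energy at ωB97M-V/def2-TZVP//B3LYP-D3(BJ)/def2-SVP in the gas phase. The blind forecast of 13.0 kcal/mol for the barrier in electronic energy above the separated molecules at ωB97M-V/def2-TZVP//B3LYP-D3(BJ)/def2-SVP in the gas phase proved 4.2 kcal/mol too high.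

What goes into that climb? Let us look at each partner's cost of reaching the saddle-point shape. The electronic distortion energy of partner A at B3LYP-D3(BJ)/def2-SVP in the gas phase, 11.4 kcal/mol, is larger than that of partner B, 4.6 kcal/mol. Against those costs we set an electronic interaction energy of -10.9 kcal/mol between the two distorted partners at the transition state at B3LYP-D3(BJ)/def2-SVP in the gas phase.

Which orbitals face each other across the gap? Partner A has the HOMO of partner A at -6.5 eV at B3LYP-D3(BJ)/def2-SVP and the LUMO of partner A at -0.7 eV at B3LYP-D3(BJ)/def2-SVP. Partner B has the HOMO of partner B at -6.5 eV at B3LYP-D3(BJ)/def2-SVP and the LUMO of partner B at 0.5 eV at B3LYP-D3(BJ)/def2-SVP. The gap from the HOMO of partner B to the LUMO of partner A at B3LYP-D3(BJ)/def2-SVP, 5.9 eV, is smaller than the gap from the HOMO of partner A to the LUMO of partner B at B3LYP-D3(BJ)/def2-SVP, 7.0 eV.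

Now we draw the geometry on the board. Along the path the bonds change in one stage. The optimised structure has C2-C1 at 2.27 Å at the transition state. The forecast of 2.20 Å for C2-C1 proved 0.07 Å too short, which counts as a hit. On the nitrogen side of the new ring we find N7-C8 at 2.50 Å. The forecast of 2.42 Å for N7-C8 proved 0.08 Å too short, which counts as a hit. For scale, we note C2-C1 at 1.52 Å at the product end of the path and N7-C8 at 1.48 Å.

How far have the bonds come at the saddle point? A convention for what comes next: by bond order is meant the Wiberg bond order in the IAO basis, by charge the IAO charge, at B3LYP-D3(BJ)/def2-SVP. Within the old framework we read a C2-N5 bond order of 2.10 at the transition state, a C1-C8 bond order of 1.64 and an N5-N7 bond order of 1.48. For the new bonds, the bond order of N7-C8 at the transition state, 0.20, is smaller than that of C2-C1, 0.27. C2-C1 has made 27% of its change in bond order at the transition state, and N7-C8 has made 20% of its change in bond order. On average the two forming bonds stand at 23% of their change in bond order. The blind forecast that the transition state would be early holds: this is an early transition state.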